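Student: What happens along the way when these two molecules react, `C[N+:2](=[CH2:7])[N-:9]C(=O)C(F)(F)F.FC(F)(F)[C:3]#[CH:1]>>C[N:2]1[CH2:7][CH:1]=[C:3](C(F)(F)F)[N:9]1C(=O)C(F)(F)F`?

Tutor: Let's start with the bonds. Two new bonds have to be made, C7-C1 and N9-C3. C7-N2 drops to a single bond. C1-C3, drawn as a triple bond on the left, is a double bond on the right. So the atoms that were bonded to each other at the start all stay bonded, and the new links are what we have to follow.

Now read the partners off the structures. In `C[N+:2](=[CH2:7])[N-:9]C(=O)C(F)(F)F`, N2 carries a methyl group and a formal positive charge and is double-bonded to the methylene carbon C7. N2 is also bonded to N9, which carries the formal negative charge and the trifluoroacetyl group. In `FC(F)(F)[C:3]#[CH:1]`, C3 carries the trifluoromethyl group and C1 carries the hydrogen.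

The product `C[N:2]1[CH2:7][CH:1]=[C:3](C(F)(F)F)[N:9]1C(=O)C(F)(F)F` holds a five-membered ring. Walk around it atom by atom and you pass N2, C7, C1, C3 and N9, and then come back to N2. The trifluoromethyl group stays on C3, right next to N9, and the trifluoroacetyl group stays on N9. C7 keeps its two hydrogens, and C1 keeps its one.

As drawn, from left to right, this step is a 1,3-dipolar cycloaddition of an azomethine imine to an alkyne.

What remains open is a matter of heights and timing, and we take each question where the path reaches it. Two conventions come in here. By bond order is meant the Wiberg bond order in the IAO basis, by charge the IAO charge. Unless the sentence names something else, read every energy as electronic energy at B3LYP-D3(BJ)/def2-SVP in the gas phase and every barrier as measured from the complex of the two partners.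

Now watch C7-C1 and N9-C3. At 25% of the stretch of the path in which the bonds change, the electronic energy at B3LYP-D3(BJ)/def2-SVP in the gas phase is 9.1 kcal/mol above the complex of the two partners, with C7-C1 at 2.29 Å (bond order 0.22), N9-C3 at 2.46 Å (0.15).

How high is the saddle point on this path? The calculation gives a 9.9 kcal/mol barrier at B3LYP-D3(BJ)/def2-SVP in the gas phase, in electronic energy, above the complex of the two partners. Beside it stands a 13.5 kcal/mol barrier at ωB97M-V/def2-TZVP//B3LYP-D3(BJ)/def2-SVP in the gas phase, in electronic energy, above the complex of the two partners.

Where on the path does that transition state lie? The transition state lies at 32% of the stretch of the path in which the bonds change. Judged by how far the bond changes have come at the transition state, 26% on average (under 40% early, over 60% late), the transition state is early; the per cent of the stretch says where it lies on the way, which is another measure.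

Do C7-C1 and N9-C3 change together, or one after the other? Along the path N9-C3 lags behind C7-C1. C7-C1 reaches half of its change at 41% of the stretch of the path in which the bonds change, and N9-C3 reaches half of its change at 62% of that stretch.

Turn again to C7-C1 and N9-C3. At 75% of the stretch of the path in which the bonds change, the electronic energy at B3LYP-D3(BJ)/def2-SVP in the gas phase is 15.6 kcal/mol below the complex of the two partners, with C7-C1 at 1.56 Å (bond order 0.94), N9-C3 at 1.93 Å (0.68). From the point at 75% of that stretch the energy has 39.0 kcal/mol yet to fall to the minimum at the product end of the path. The step as a whole comes out with a -54.6 kcal/mol reaction energy at B3LYP-D3(BJ)/def2-SVP in the gas phase, in electronic energy, between the minima at the two ends of the path.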